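`C[CH:5]=[N+:9]=[N-:8].CN(C)C(=O)[CH:7]=[C:6](C)C`

The bonds to be made are C5-C7 and N8-C6, in the reaction `C[CH:5]=[N+:9]=[N-:8].CN(C)C(=O)[CH:7]=[C:6](C)C>>CN(C)C(=O)[C@@H:7]1[C@@H:5](C)[N:9]=[N:8][C:6]1(C)C`. C5 is the diazo carbon with its methyl group and its hydrogen, N9 is the central nitrogen and N8 the terminal one; C7 carries the dimethylamide group and C6 carries two methyl groups. As drawn, from left to right, this step is a 1,3-dipolar cycloaddition of a diazo compound to an alkene. Nothing has to break outright as drawn: C5-N9 drops to a single bond and C7-C6 drops to a single bond. The product holds C5, C7, C6, N8 and N9 in a five-membered ring.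

At the saddle point the reacting atoms form a ring of five atoms, and the arrangement is s-cis: the non-reacting carbonyl group on C7 has its oxygen on the same side of its bond to C7 as the double bond C7-C6. This saddle point and the minima on both sides were optimised at B3LYP-D3(BJ)/def2-SVP; each other level here is a single point on those structures. How high is the barrier at the level of the optimisation, and how high at the others? How far does each single point stand from the optimisation's own level?

Unless something else is named, an energy here is an electronic energy at B3LYP-D3(BJ)/def2-SVP in the gas phase and a barrier is counted from the separated molecules. The calculation gives a 9.3 kcal/mol barrier above the separated molecules, in electronic energy at B3LYP-D3(BJ)/def2-SVP in the gas phase. With the basis set exchanged, the first single point comes to an 8.2 kcal/mol barrier above the separated molecules, in electronic energy at B3LYP-D3(BJ)/6-31G(d)//B3LYP-D3(BJ)/def2-SVP in the gas phase. The second single point keeps that basis set under another functional and brings a 10.8 kcal/mol barrier above the separated molecules, in electronic energy at M06-2X/6-31G(d)//B3LYP-D3(BJ)/def2-SVP in the gas phase. The third single point, with a new functional and a new basis set, yields a 13.0 kcal/mol barrier above the separated molecules, in electronic energy at ωB97X-D/6-311+G(d,p)//B3LYP-D3(BJ)/def2-SVP in the gas phase.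

Now the reaction energies, in the same order. The optimisation's own level has a reaction energy of -35.6 kcal/mol between the separate, relaxed molecules of the two sides, in electronic energy at B3LYP-D3(BJ)/def2-SVP in the gas phase. The first single point brings a reaction energy of -38.4 kcal/mol between the separate, relaxed molecules of the two sides, in electronic energy at B3LYP-D3(BJ)/6-31G(d)//B3LYP-D3(BJ)/def2-SVP in the gas phase. The second comes to a reaction energy of -44.6 kcal/mol between the separate, relaxed molecules of the two sides, in electronic energy at M06-2X/6-31G(d)//B3LYP-D3(BJ)/def2-SVP in the gas phase. The third yields a reaction energy of -42.5 kcal/mol between the separate, relaxed molecules of the two sides, in electronic energy at ωB97X-D/6-311+G(d,p)//B3LYP-D3(BJ)/def2-SVP in the gas phase.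

What separates each single point from the barrier of the optimisation? For the exchanged basis set, set against B3LYP-D3(BJ)/def2-SVP, B3LYP-D3(BJ)/6-31G(d)//B3LYP-D3(BJ)/def2-SVP lowers the barrier, counted from the separated molecules, by 1.1 kcal/mol; both barriers are in electronic energy in the gas phase. For the second single point, set against B3LYP-D3(BJ)/def2-SVP, M06-2X/6-31G(d)//B3LYP-D3(BJ)/def2-SVP raises the barrier, counted from the separated molecules, by 1.5 kcal/mol; both barriers are in electronic energy in the gas phase. For the third, set against B3LYP-D3(BJ)/def2-SVP, ωB97X-D/6-311+G(d,p)//B3LYP-D3(BJ)/def2-SVP raises the barrier, counted from the separated molecules, by 3.7 kcal/mol; both barriers are in electronic energy in the gas phase.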